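How high is the barrier for this aryl shift, and how far does the number differ from one level of theory to another?

Let us start with the drawing: `C[C:2](=[S:6])[O:9][c:1]1ccccc1-c1ccncc1>>C[C:2]([S:6][c:1]1ccccc1-c1ccncc1)=[O:9]`. On the left, C2 carries a methyl group, a double bond to S6 and a single bond to O9. O9 sits on C1, a carbon of a benzene ring, and the ring carbon next to C1 bears a pyridine ring, attached at the carbon opposite its nitrogen. On the right, S6 sits on C1, and O9 is the doubly bonded atom on C2. Comparing the two sides, C1-S6 forms and C1-O9 breaks. O9-C2 rises to a double bond and C2-S6 drops to a single bond. The step drawn here, read from left to right, is a 1,3 shift of an aryl group from oxygen to sulfur in O-aryl thiono compounds.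

Two questions are open now. How high is the saddle point between these structures, and how far does the number differ from level to level? The saddle point and the minima on both sides were optimised at B3LYP-D3(BJ)/def2-SVP, and every other level here is a single point on those geometries. Here the level is B3LYP-D3(BJ)/def2-SVP in the gas phase, energies are told in electronic energy and a barrier is measured from the reactant at its lowest located minimum, save where something else is named.

Our starting number is a barrier of 41.8 kcal/mol in electronic energy above the reactant at its lowest located minimum at B3LYP-D3(BJ)/def2-SVP in the gas phase. Two further levels share the functional of the geometry's own level and differ from it in basis set. One of them gives a barrier of 41.3 kcal/mol in electronic energy above the reactant at its lowest located minimum at B3LYP-D3(BJ)/6-31G(d)//B3LYP-D3(BJ)/def2-SVP in the gas phase. The other gives a barrier of 39.9 kcal/mol in electronic energy above the reactant at its lowest located minimum at B3LYP-D3(BJ)/def2-TZVP//B3LYP-D3(BJ)/def2-SVP in the gas phase. Three levels remain, each with another functional. The calculation has a barrier of 41.0 kcal/mol in electronic energy above the reactant at its lowest located minimum at PBE0-D3(BJ)/def2-TZVP//B3LYP-D3(BJ)/def2-SVP in the gas phase. Next comes a barrier of 47.0 kcal/mol in electronic energy above the reactant at its lowest located minimum at M06-2X/def2-TZVP//B3LYP-D3(BJ)/def2-SVP in the gas phase. The third of them has a barrier of 44.2 kcal/mol in electronic energy above the reactant at its lowest located minimum at ωB97M-V/def2-TZVP//B3LYP-D3(BJ)/def2-SVP in the gas phase.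

Now the far end of the path: how does the product stand against the reactant? The geometry's own level has a reaction energy that comes to -10.1 kcal/mol in electronic energy between the reactant and the product, each at its lowest located minimum at B3LYP-D3(BJ)/def2-SVP in the gas phase. The two basis-set variants give a reaction energy that comes to -9.2 kcal/mol in electronic energy between the reactant and the product, each at its lowest located minimum at B3LYP-D3(BJ)/6-31G(d)//B3LYP-D3(BJ)/def2-SVP in the gas phase, and then a reaction energy that comes to -12.4 kcal/mol in electronic energy between the reactant and the product, each at its lowest located minimum at B3LYP-D3(BJ)/def2-TZVP//B3LYP-D3(BJ)/def2-SVP in the gas phase. For the remaining levels, the step has a reaction energy that comes to -12.4 kcal/mol in electronic energy between the reactant and the product, each at its lowest located minimum at PBE0-D3(BJ)/def2-TZVP//B3LYP-D3(BJ)/def2-SVP in the gas phase. After that stands a reaction energy that comes to -9.7 kcal/mol in electronic energy between the reactant and the product, each at its lowest located minimum at M06-2X/def2-TZVP//B3LYP-D3(BJ)/def2-SVP in the gas phase. The set closes with a reaction energy that comes to -11.1 kcal/mol in electronic energy between the reactant and the product, each at its lowest located minimum at ωB97M-V/def2-TZVP//B3LYP-D3(BJ)/def2-SVP in the gas phase.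

What remains is your second question, the barrier at each level set against the geometry's own level, taken in the same order. Beginning with the basis sets, in electronic energy in the gas phase, the change from B3LYP-D3(BJ)/def2-SVP to B3LYP-D3(BJ)/6-31G(d)//B3LYP-D3(BJ)/def2-SVP moves the barrier, counted from the reactant at its lowest located minimum, by 0.5 kcal/mol: the two values count as about the same. For the other basis set, in electronic energy in the gas phase, the change from B3LYP-D3(BJ)/def2-SVP to B3LYP-D3(BJ)/def2-TZVP//B3LYP-D3(BJ)/def2-SVP lowers the barrier, counted from the reactant at its lowest located minimum, by 1.9 kcal/mol. Turning to the three remaining levels, in electronic energy in the gas phase, the change from B3LYP-D3(BJ)/def2-SVP to PBE0-D3(BJ)/def2-TZVP//B3LYP-D3(BJ)/def2-SVP moves the barrier, counted from the reactant at its lowest located minimum, by 0.8 kcal/mol: the two values count as about the same. For the next one, in electronic energy in the gas phase, the change from B3LYP-D3(BJ)/def2-SVP to M06-2X/def2-TZVP//B3LYP-D3(BJ)/def2-SVP raises the barrier, counted from the reactant at its lowest located minimum, by 5.2 kcal/mol. And for the third, in electronic energy in the gas phase, the change from B3LYP-D3(BJ)/def2-SVP to ωB97M-V/def2-TZVP//B3LYP-D3(BJ)/def2-SVP raises the barrier, counted from the reactant at its lowest located minimum, by 2.4 kcal/mol.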